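In `[CH:7]#[N+:6][NH-:3].CC(C)/[CH:4]=[CH:9]/[N+](=O)[O-]>>CC(C)[C@@H:4]1[CH:7]=[N:6][NH:3][C@H:9]1[N+](=O)[O-]` two bonds have to be made, C7-C4 and N3-C9, and no bond has to be broken outright. The step drawn here, read from left to right, is a 1,3-dipolar cycloaddition of a nitrile imine to an alkene. The nitrile imine is a chain of three heavy atoms, C7, N6 and N3. C7 carries one hydrogen and is joined by a triple bond to N6, which bears a formal positive charge. N6 is joined by a single bond to N3, which carries one hydrogen and a formal negative charge. No other substituent stands on this chain. In the alkene, C4 and C9 are joined by a double bond, each carries one hydrogen, and the two substituents are drawn trans across that bond. C4 carries an isopropyl group and C9 a nitro group, and neither group has a bond on the list of those that change. The drawing pairs the ends of the chain with the alkene carbons in one particular way: the carbon end, C7, is joined to C4, the carbon with the isopropyl group, and the nitrogen end, N3, is joined to C9, the carbon with the nitro group. In the same step C7-N6 drops from a triple to a double bond, and C4-C9 drops to a single bond. The product is a neutral five-membered ring of C4, C7, N6, N3 and C9, in which the formal charges on N6 and N3 are gone. C4 and C9 are now drawn as stereocentres, each with its hydrogen and its original group. Counted from the complex of the two partners: electronic energies, gas phase, geometries from B3LYP-D3(BJ)/def2-SVP throughout. Counted from the separated molecules this step's barrier at M06-2X/def2-TZVP is 4.5 kcal/mol: the two first bind to a complex 5.4 kcal/mol below them, and it is from that complex that the climb to the saddle point starts; so the barriers here count from it. 9.9 kcal/mol at M06-2X/def2-TZVP, 9.6 kcal/mol at ωB97M-V/def2-TZVP: this step's barrier moves by -0.3 kcal/mol between the two. That move has a median of -1.0 kcal/mol in its class (285 steps computed alike) and runs from -1.4 kcal/mol to -0.5 kcal/mol in eight of ten: this step lies over the upper end of that span. What to allow for on a next step of this class computed alike: 0.5 kcal/mol around the barrier at M06-2X/def2-TZVP with the class's median added, as in eight of ten or more of these steps. For this step the sum did not come within the allowance: 8.9 kcal/mol, 0.7 kcal/mol from its barrier at ωB97M-V/def2-TZVP; taken as it is, the barrier at M06-2X/def2-TZVP misses that at ωB97M-V/def2-TZVP by 0.3 kcal/mol; this step is one of the 285 steps counted.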